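Which atoms make up the ring in which the bonds change? The reaction as drawn is `C[S@:2](=[O:8])[S:5][CH:6](c1ccncc1)c1ccncc1>>C[S:2][OH:8].c1cc([C:6](c2ccncc2)=[S:5])ccn1`, and its ring has five atoms, running H6, C6, S5, S2, O8.

As drawn, from left to right, this step is a syn elimination of a thiosulfinate over five centres, giving a thiocarbonyl compound and a sulfenic acid.

What is the molecule on the left? It is `C[S@:2](=[O:8])[S:5][CH:6](c1ccncc1)c1ccncc1`, the thiosulfinate. S2 carries a methyl group, a double bond to O8 and a single bond to S5. S5 links S2 to C6, and C6 bears H6 and two pyridine rings, each joined through the ring carbon opposite its nitrogen. S2 is a stereocentre, drawn with a defined configuration.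

What stands on the right? There are two molecules. One is the sulfenic acid `C[S:2][OH:8]`, in which a methyl group sits on S2, S2 is bound to O8, and O8 is bound to the former H6. S2 bears no stereo mark here. The other is the thiocarbonyl compound `[S:5]=[C:6](c1ccncc1)c1ccncc1`, in which C6 carries both pyridine rings and a double bond to S5.

Which bonds are new and which are gone? H6-O8 is the new bond. H6-C6 is lost, and S5-S2 is lost as well. The break of S5-S2 parts the two halves: S2 and O8 stay with the methyl group, S5 with C6. C6-S5 rises to a double bond. S2-O8 drops to a single bond.

Both reaction energies are differences between the separate, relaxed molecules of the two sides, product side less reactant side; throughout this class one molecule becomes two; the level is B3LYP-D3(BJ)/def2-SVP in the gas phase, for geometries and harmonic frequencies too. The correction of this step is -1.9 kcal/mol: its reaction energy is 11.3 kcal/mol in electronic energy and 9.4 kcal/mol with zero-point energy. The correction is a change in zero-point energy, the energy that every vibration keeps even at absolute zero: where one molecule splits, some of its vibrations turn into translation and rotation of the two parts, which takes from the product side's zero-point energy. Class aside, over 8,144 computed steps in which one molecule becomes two, none larger than 24 non-hydrogen atoms, the median correction is -3.8 kcal/mol, four in five from -5.0 kcal/mol to -2.4 kcal/mol; so a step of no known class is estimated by its electronic reaction energy less 3.8 kcal/mol, with 1.4 kcal/mol as the margin. For the 83 steps counted in this class alone the correction has a median of -2.5 kcal/mol and spans -2.8 kcal/mol to -2.0 kcal/mol in four cases of five; this step lies over that range. Knowing the class sharpens the estimate: take 2.5 kcal/mol off the electronic reaction energy of a further step to reach the one with zero-point energy, margin 0.5 kcal/mol, that range's farthest reach from its median; what the margin covers is the correction's spread, not the error of a reaction energy. For this step the coarser estimate is 7.5 kcal/mol, the computed value 9.4 kcal/mol: 1.9 kcal/mol away, outside the coarser rule's margin of 1.4 kcal/mol. The class's rule, worked likewise: 11.3 kcal/mol less 2.5 kcal/mol gives 8.8 kcal/mol, 0.6 kcal/mol from the computed 9.4 kcal/mol, outside the class's margin of 0.5 kcal/mol; here the class's rule comes nearer.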